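`CCOC(=O)C[S:8]C.N#C[CH2:3][Br:7]`

As drawn, the sulfur S8 of `CCOC(=O)CSC` carries a methyl group and a methylene group, and that methylene is joined to the carbonyl carbon of an ethyl ester. The carbon C3 of `N#C[CH2:3][Br:7]` carries two hydrogens, a cyano group and the bromine Br7. The whole change is drawn as `CCOC(=O)C[S:8]C.N#C[CH2:3][Br:7]>>CCOC(=O)C[S@@+:8](C)[CH2:3]C#N.[Br-:7]`. On the right-hand side S8 bears a formal positive charge and three carbon neighbours, while Br7 stands alone as bromide. The step drawn here, read from left to right, is a bimolecular alkylation of a sulfide by an alkyl halide to a sulfonium salt. S8-C3 forms and C3-Br7 breaks in the same step.

From these structures one would expect the sulfur lone pair to attack C3 from the side opposite Br7. The forecaster reasoned that the ester would withdraw only weakly from one carbon away. The sulfur should therefore remain a moderately good nucleophile. The cyano group should activate C3, and bromide should leave readily. The forecaster reasoned that the two bonds would change together in a single stage through one transition state. The forecaster expected that transition state to stand near the midpoint of the path. A polar medium should lower the barrier. The forecaster assumed a loosely held complex of the partners as the start of the climb, and it inferred a barrier height from these features.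

Turning to the calculation, the level is B3LYP-D3(BJ)/ma-def2-SVP (with p functions on hydrogen) in a conductor-like polarizable continuum model of acetonitrile and the energies are given in electronic energy, unless something else is named; a barrier is counted from the complex of the two partners; the geometries were optimised in that medium too. Throughout, charges are IAO charges and bond orders are Wiberg bond orders in the IAO basis.

The atoms to follow along the path are S8, C3 and Br7, joined by S8-C3 and C3-Br7. At 23% of the stretch of the path in which the bonds change the electronic energy at B3LYP-D3(BJ)/ma-def2-SVP (with p functions on hydrogen) in a conductor-like polarizable continuum model of acetonitrile is 11.0 kcal/mol above the complex of the two partners, with S8-C3 at 2.73 Å (bond order 0.14), C3-Br7 at 2.28 Å (0.73).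

Where does the transition state lie? The transition state comes at 52% of the stretch of the path in which the bonds change. On its position, the blind forecast that the transition state would be central holds: judged by how far the bond changes have come at the transition state, 52% on average (under 40% early, over 60% late), the transition state is central; the per cent of the stretch says where it lies on the way, which is another measure.

For the height of this saddle point, the calculation has a 25.1 kcal/mol barrier in electronic energy above the complex of the two partners at ωB97M-V/def2-TZVP//B3LYP-D3(BJ)/ma-def2-SVP (with p functions on hydrogen) in a conductor-like polarizable continuum model of acetonitrile. The profile along the path itself has a 17.1 kcal/mol barrier in electronic energy above the complex of the two partners at B3LYP-D3(BJ)/ma-def2-SVP (with p functions on hydrogen) in a conductor-like polarizable continuum model of acetonitrile. The blind forecast of 21.0 kcal/mol for the barrier in electronic energy above the complex of the two partners at B3LYP-D3(BJ)/ma-def2-SVP (with p functions on hydrogen) in a conductor-like polarizable continuum model of acetonitrile came out 3.9 kcal/mol too high.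

On the sequence of the two bonds, the blind forecast that the two bonds would change together along the path is left without a verdict here. The forecast that the path would run in one stage holds: the path runs in one stage.

Beyond the saddle point, attention returns to S8-C3 and C3-Br7. At 99% of the stretch of the path in which the bonds change the electronic energy at B3LYP-D3(BJ)/ma-def2-SVP (with p functions on hydrogen) in a conductor-like polarizable continuum model of acetonitrile is 5.8 kcal/mol above the complex of the two partners, with S8-C3 at 1.93 Å (bond order 0.87), C3-Br7 at 3.01 Å (0.05). The point at 99% of that stretch is not the path's end: its energy stands 6.9 kcal/mol above the minimum at the product end of the path. The calculation gives a -1.1 kcal/mol reaction energy in electronic energy between the minima at the two ends of the path at B3LYP-D3(BJ)/ma-def2-SVP (with p functions on hydrogen) in a conductor-like polarizable continuum model of acetonitrile.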